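The reaction as drawn is `c1(O)c2nc(ccc2ccc1)CN([C@H](CC1CCN(Cc2ccccc2)CC1)C#N)C[C:4]#[CH:2].[N+:8](=[N:1]C1CCCCC1)=[N-:5]>>C1CN(Cc2ccccc2)CCC1C[C@@H](N(Cc1ccc2c(n1)c(ccc2)O)C[c:4]1[cH:2][n:5][n:8][n:1]1C1CCCCC1)C#N`. In the substrate C2 and C4 are joined by a triple bond. C2 carries a hydrogen, and C4 carries a methylene group on a tertiary amine nitrogen. That nitrogen also bears a methylene group on a quinoline ring and a carbon with a cyano group. In the cyclohexyl azide the chain runs N1, N8, N5, with N1 on the cyclohexyl ring and N5 at the outer end of the chain. In the product C2-N5 and C4-N1 are new bonds. The product carries a five-membered ring of two carbons and three nitrogens. This is a cycloaddition of an azide to a terminal alkyne that gives the 1,5-triazole.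

What barrier would somebody expect from the structures? The forecaster was given the structures, the changing bonds, the method and what was asked, but no number. The forecaster reasoned that the alkyne is not activated. The forecaster thought the amine nitrogen too mildly withdrawing to change that. The forecaster judged the cyano group and the quinoline ring too remote to polarise the alkyne much. The barrier should resemble that of a simple alkyl azide with a simple alkyl alkyne. The forecaster pictured the bending of both partners out of linearity as the main cost. The weak contacts between the partners should be partly lost in the reactive arrangement, and that should add a little. The cyclohexyl group and the propargylic methylene should raise the barrier slightly at the C4-N1 contact.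

How long should the forming bonds be at the transition state? The forecaster reasoned that N1 is the more electron-rich end of the azide and that its bond should be somewhat shorter for that. The forecaster thought the groups at C4 and N1 would work against this, and that the terminal carbon C2 could approach N5 freely. The forecaster concluded that these effects nearly cancel, with C4-N1 slightly shorter than C2-N5.

Now the calculation. A neural network potential named OrbMol v2 produced energies and coordinates. The potential imitates ωB97M-V with def2-TZVPD. A small network trained on like steps at the potential's target DFT level corrected both geometries and energies. Counting starts at the complex of the two partners, in gas-phase electronic energy.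

How far apart do the two sides of the step lie? The step shows an energy of reaction of -68.4 kcal/mol from start to end of the path.

How large is the barrier? The computation gives a 25.2 kcal/mol barrier. The blind guess of 23.0 kcal/mol for the barrier lies 2.2 kcal/mol under the calculated value. Only one starting arrangement and conformer of the partners was followed.

How far have the bonds changed at the saddle point? GFN2-xTB provided the Wiberg bond orders and the charges. The forming bonds stand at a bond order of 0.31 for C2-N5 at the saddle point and a bond order of 0.25 for C4-N1. Beside these stand a bond order of 2.56 for C2-C4, a bond order of 1.48 for N1-N8 and a bond order of 2.03 for N8-N5.

What of the charge on the partners? The substrate has given up electron density at the transition state, and the cyclohexyl azide has taken up electron density at the transition state.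

What do the new bonds look like in the product? The ring there has a C2-N5 distance of 1.35 Å at the path's end and C4-N1 at 1.36 Å at the product end of the path.

That leaves the lengths at the saddle point. The computed structure has a C2-N5 separation of 2.08 Å in the transition state. The guess of 2.17 Å for C2-N5 is 0.09 Å longer than the calculated value. The other forming bond comes in with a C4-N1 distance of 2.16 Å at the transition state. The guess of 2.12 Å for C4-N1 is 0.04 Å shorter than the calculated value. The guess that C4-N1 would be the shorter forming bond did not hold.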